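`C[C:6]1([OH:2])C[CH2:5]1.O=C[CH:9]=[O:3]`

C5-C9, O3-H2, C6-C5 and O2-H2 are the bonds to be made and broken in `C[C:6]1([OH:2])C[CH2:5]1.O=C[CH:9]=[O:3]>>C[C:6](C[CH2:5][CH:9](C=O)[OH:3])=[O:2]`. A carbon-carbon bond forms, a hydrogen-oxygen bond forms, a carbon-carbon bond breaks, a hydrogen-oxygen bond breaks, a carbon-oxygen single bond becomes a double bond and a carbon-oxygen double bond becomes a single bond: this step and the other members of its class, steps that start from two molecules, taken from a public data set and computed anew, share this pattern of bonds. Of a structure only the changing bonds, and which of them have an atom in common, decide on membership; 10 non-hydrogen atoms is the largest member's size. One reactant, `C[C:6]1([OH:2])C[CH2:5]1`, is a cyclopropanol, with a three-membered ring made of C6, the methylene carbon C5 and one further methylene carbon. C6 bears a methyl group and the hydroxyl group, O2 with its hydrogen H2. The other reactant, `O=C[CH:9]=[O:3]`, is glyoxal, two formyl groups joined carbon to carbon: C9 bears one hydrogen, a double bond to O3 and the second formyl group. C6-C5 breaks, and the three-membered ring opens at that bond. The methylene carbon C5 is joined to C9 through the new bond C5-C9. The O2-H2 bond breaks and the O3-H2 bond forms, which places H2 on O3. C6-O2 rises to a double bond, and C9-O3 drops to a single bond. At the saddle point C5, C6, O2, H2, O3 and C9 form a ring of six atoms. New in the product, `C[C:6](=[O:2])C[CH2:5][CH:9]([OH:3])C=O`, are a ketone at C6, which bears the methyl group, and a secondary alcohol at C9, which bears the formyl group; the open chain runs from C6 through the methylene carbon and C5 to C9. Measured from the separated molecules, the two barriers share one level, B3LYP-D3(BJ)/def2-SVP, which also gave geometries and harmonic frequencies; each gas counts as ideal, 1 atm, 298.15 K; in this class two molecules meet at the saddle point. Three terms lead from the electronic barrier to the free energy of activation: zero-point energy, thermal enthalpy, and minus the temperature times the entropy, each as a change. This step's barrier is 14.1 kcal/mol in electronic energy and 25.9 kcal/mol in free energy: a correction of +11.8 kcal/mol. At the saddle point the two partners travel and tumble as one body; the free motion that is lost shows in the entropy term, +13.0 kcal/mol by itself. Among 109 steps of this class the correction runs from +9.4 kcal/mol to +12.7 kcal/mol in four cases of five, with +10.8 kcal/mol as its median; the step told here lies inside that range. The rule to carry over: electronic barrier plus 10.8 kcal/mol gives the barrier in free energy, within 1.9 kcal/mol for at least four in five counted steps. Here: 24.9 kcal/mol by the sum, 25.9 kcal/mol by the calculation: 1.0 kcal/mol apart, inside the margin. B3LYP-D3(BJ)/def2-SVP puts this step's electronic barrier too low: on the same geometries ωB97M-V/def2-TZVP gives 21.9 kcal/mol.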